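Take this ring, `O=[S:7]1(=O)[CH2:8][C:3](Cl)=[CH:6][C@H:1]1c1ccccc1`, and read off which groups stand where. The sulfur S7 carries two oxygens and is bonded to two carbons. One of them is C8, a methylene carbon. The other is C1, which bears one hydrogen and a phenyl group and is the stereocentre of the molecule. Beside C1 stands C6, with one hydrogen of its own, and C6 is double-bonded to C3. C3 bears the chlorine and is joined to C8, and that closes the ring. How many atoms does the ring have? Five: S7, C8, C3, C6 and C1.

Now the reaction as drawn: `O=[S:7]1(=O)[CH2:8][C:3](Cl)=[CH:6][C@H:1]1c1ccccc1>>O=[S:7]=O.Cl[C:3](=[CH2:8])/[CH:6]=[CH:1]\c1ccccc1`. What has become of the ring? The sulfur has left with both its oxygens as a free molecule of sulfur dioxide, and the four carbons stay behind as an open chain, C8, C3, C6, C1. Which bonds have to change? C8-S7 breaks and C1-S7 breaks. Along the chain, C8-C3 rises to a double bond, C6-C1 rises to a double bond, and C3-C6 drops to a single bond. No new bond joins two atoms that were apart: every change among the carbons is a change of order along links already there. The product has a methylene end at C8, and its C6-C1 double bond is drawn cis, with C3 and the phenyl group on the same side. C1 is no longer a stereocentre.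

How high is the pass that the ring must cross to open? Each number in a solvent rests on single points at the gas-phase geometries, in electronic energy at B3LYP-D3(BJ)/def2-SVP, and is set against the gas phase; the barrier is counted from the minimum at the reactant end of the path; up to 0.5 kcal/mol counts as about the same. In the calculation this extrusion of sulfur dioxide has a barrier of 18.6 kcal/mol in the gas phase. Keep the ring in view: S7 is the atom that departs, and it takes both oxygens along. In the conductor-like model acetonitrile raises the barrier by 1.1 kcal/mol and toluene raises it by 0.7 kcal/mol. In SMD acetonitrile raises the barrier by 1.2 kcal/mol and toluene raises it by 0.5 kcal/mol: the second counts as about the same as in the gas phase. Which of the two continuum models is used, the conductor-like one or SMD, moves the barrier by no more than 0.5 kcal/mol for either solvent. The chlorine on C3 and the phenyl group on C1 stand on the same carbons in the product as in the ring. The charges are IAO charges. The labelled atoms are the sulfur S7 and the four ring carbons C1, C3, C6 and C8: at them C8-S7 and C1-S7 break, C8-C3 and C6-C1 each rise to a double bond, and C3-C6 drops to a single bond. The labelled atoms bear 0.61 e less charge, whatever its sign, at the transition state than at the reactant end of the path. In every 100 steps computed alike whose labelled atoms bear over 0.10 e less charge, signs aside, at the transition state, acetonitrile in the conductor-like model lowers the barrier in 31, raises it in 33 and leaves it about the same in 36: this step belongs to the 33 with the higher barrier; in SMD acetonitrile raises this step's barrier. On the same geometries the more reliable ωB97M-V/def2-TZVP gives this step a gas-phase barrier of 34.1 kcal/mol.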